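`O=[C:1]=[CH:6]F.CC(C)OC[CH:8]=[O:3]>>CC(C)OC[C@@H:8]1[C@@H:6](F)[C:1](=O)[O:3]1`

`C[CH:6]=[C:1]=O.CC(C)OC[CH:8]=[O:3]>>CC(C)OC[C@H:8]1[C@H:6](C)[C:1](=O)[O:3]1`

Read from left to right, both reactions drawn here are of one class: each is a [2+2] cycloaddition of a ketene with a carbonyl compound to a beta-lactone.

Same in both: the fluoro member and the methyl member start from one aldehyde, isopropoxyacetaldehyde, where an isopropyl ether oxygen sits on a methylene and that methylene sits on the carbonyl carbon C8, double-bonded to O3. Each also has a ketene, whose central carbon C1 is double-bonded to its own oxygen and to C6. Two bonds form in both members: C6-C8 and C1-O3. C6-C1 drops to a single bond, and C8-O3 drops to a single bond. The ketene oxygen stays on C1 as the carbonyl oxygen of the product, O3 becomes the ring oxygen, and the ether chain stays on C8 as a side chain. The one group that is changed sits on C6: a fluorine atom in the fluoro member, a methyl group in the methyl member. That puts it directly on a reacting atom, one end of the new C6-C8 bond, and C6 keeps its hydrogen in both. Each product is a four-membered ring of three carbons and one oxygen. Both products are drawn with defined stereocentres at C6 and C8.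

All barriers here are electronic energies from one level, B3LYP-D3(BJ)/def2-SVP; either member's barrier starts from the separated molecules; both media use one set of geometries, optimised in the gas phase; at 1.0 kcal/mol or less a gap counts as too close to call.

The fluoro member comes to a barrier of 6.8 kcal/mol in the gas phase, the methyl member to one of 17.6 kcal/mol, a gap of 10.8 kcal/mol with the fluoro member as the lower.

In a conductor-like polarizable continuum model of acetonitrile one finds a barrier of 6.7 kcal/mol for the fluoro member and of 17.6 kcal/mol for the methyl member, a gap of 10.9 kcal/mol with the fluoro member as the lower.

Set against the gas phase, the conductor-like model of acetonitrile moves the fluoro member's barrier by -0.1 kcal/mol and the methyl member's by 0.0 kcal/mol; the methyl member's barrier less the fluoro member's makes a gap of +10.8 kcal/mol before the change and of +10.9 kcal/mol after, a move of 0.1 kcal/mol.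

Over 455 counted pairs, made of 355 reactions of this class, barriers move by 0.9 kcal/mol in the median, gaps by 0.7 kcal/mol, each taken without its sign; in eight of ten pairs the gap moves by 1.5 kcal/mol at most; 332 of the pairs have a gap that is called in the gas phase: in the conductor-like model of acetonitrile the order is kept in 306 of these, turned round in 5 and too close to call in 21; this pair is among those counted.

As for a further pair of this class, the gap in the conductor-like model of acetonitrile is estimated as the gap in the gas phase, plus or minus 1.5 kcal/mol in eight cases of ten; the barriers themselves move somewhat further: 0.9 kcal/mol in the median against 0.7 kcal/mol, less than twice as far; what is counted is what the change of medium does to a pair's gap, not the error of the continuum model.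

For this pair the gap's move is 0.1 kcal/mol: within the 1.5 kcal/mol that covers eight cases of ten; the fluoro member has the lower barrier in the gas phase and in the conductor-like model of acetonitrile alike: the order holds.

How often such an estimate holds was counted on some computed cases of the class; for further cases it may hold less often.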